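Notes to self on the double hydrogen transfer `N/[CH:8]=[CH:1]\N.[H]/[N:3]=[N:2]/N>>N[C:8]#[C:1]N.N[NH:2][NH2:3]`. Start from the drawings. The alkene `N/[CH:8]=[CH:1]\N` has an amino group on each of its two carbons, C1 and C8, and each of these carbons also carries one hydrogen, H1 on C1 and H8 on C8. The other molecule, `[H]/[N:3]=[N:2]/N`, has a nitrogen-nitrogen double bond between N2 and N3. N2 bears an amino group, N3 bears a hydrogen. The products are `NC#CN` and `NNN`.

Bookkeeping of bonds. C8-H8 breaks and C1-H1 breaks. N2-H8 forms and N3-H1 forms. In the drawings the link between the two carbons goes from double to triple, and the link between the two nitrogens goes from double to single. The reacting atoms C1, H1, N3, N2, H8 and C8 close a ring of six atoms at the transition state.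

What would one expect from the structures alone? The forecaster reasoned that this is a diimide-type reduction run backwards, an alkene giving up its hydrogens to an azo-like partner. It thought that this direction should cost energy, since the diamino alkyne was judged a poor trade for the alkene. From that the forecaster concluded that the barrier should be high and that the transition state should be late. The forecaster judged the two transfers unequal. It pictured N3 as the richer end, fed by the amino group through the double bond, and N2 as the poorer end. The hydrogens were expected to leave with some hydride-like character, so the transfer to N2 should run ahead. The forecaster therefore expected C8-H8 to change before C1-H1, with the path running in two stages through a single transition state.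

Now the calculation, followed from the reactant end. Conventions, once: barriers are counted from the complex of the two partners; unless something else is named they are given in electronic energy, in the gas phase, at B3LYP-D3(BJ)/def2-SVP. Also, by bond order is meant the Wiberg bond order in the IAO basis.

At the opening point, look at how close each hydrogen stands to its nitrogen and at what the energy is: at 25% of the stretch of the path in which the bonds change the electronic energy at B3LYP-D3(BJ)/def2-SVP in the gas phase is 35.4 kcal/mol above the complex of the two partners, with N2-H8 at 1.73 Å (bond order 0.08), N3-H1 at 1.72 Å (0.09), C8-H8 at 1.09 Å (0.85), C1-H1 at 1.10 Å (0.84).

Next thing to look at is the top of the profile, with the same four bonds, each hydrogen between its carbon and its nitrogen: at 55% of that stretch the energy is 67.3 kcal/mol, with N2-H8 at 1.22 Å (bond order 0.53), N3-H1 at 1.21 Å (0.56), C8-H8 at 1.40 Å (0.39), C1-H1 at 1.46 Å (0.36). In the calculation this top means a barrier of 67.3 kcal/mol in electronic energy above the complex of the two partners at B3LYP-D3(BJ)/def2-SVP in the gas phase. A single-point energy on the same geometry yields a barrier of 77.3 kcal/mol in electronic energy above the complex of the two partners at ωB97M-V/def2-TZVP//B3LYP-D3(BJ)/def2-SVP in the gas phase.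

On the height of the climb, the blind forecast of 46.0 kcal/mol for the barrier in electronic energy above the complex of the two partners at B3LYP-D3(BJ)/def2-SVP in the gas phase came out 21.3 kcal/mol too low.

Where does the top lie among the bond changes? The blind forecast that the transition state would be late holds: judged by how far the bond changes have come, the transition state is late.

Do the two carbon-hydrogen bonds go one by one? Turning to the sequence: the forecast that C8-H8 would change before C1-H1 along the path does not hold: along the path C1-H1 and C8-H8 change together. For the nitrogen side, along the path N3-H1 and N2-H8 change together.

The blind forecast that the path would run in two stages does not hold: the path runs in one stage.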